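`N[C:4](C[CH2:3][C:8](=O)O)=[O:6]`

Start with what sits on the atoms that matter. C4 is an amide carbon: it carries the amino group and the carbonyl oxygen O6. C8 is a carboxyl carbon, with its own carbonyl oxygen and hydroxyl group, and it hangs on the methylene carbon C3. A second methylene group links C3 to C4. The step as drawn is `N[C:4](C[CH2:3][C:8](=O)O)=[O:6]>>N[C:4]1([O:6][C:8](=O)O)C[CH2:3]1`.

Set the two sides against each other. Two bonds form and one breaks: C3-C4 and C8-O6 form, and C3-C8 breaks. C4-O6 drops to a single bond. The second methylene group stays on both C3 and C4. The product holds a three-membered carbon ring. C4 ends up with the amino group and O6 on that ring, and O6 now carries the carboxyl carbon.

The forecaster reasoned that this neutral rearrangement would have to break a strong carbon-carbon single bond. It expected the cost of the new ring and the lost amide conjugation to fall in the same transition state, and the forecaster expected a very high barrier. The forecaster pictured O6 as the only nucleophilic site and C8 as the obvious electrophile. O6 should swing toward C8 at the outset. C3-C8 should weaken only once that contact was substantially formed, and C3 should then slide onto C4. The forecaster concluded that C8-O6 would change before C3-C4. The path was thought to run in two distinctly staggered stages through its single transition state. The forecaster reasoned that the ring closure would be the last and costliest motion, and it expected a late transition state.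

The level is B3LYP-D3(BJ)/def2-SVP in the gas phase and the energies are given in electronic energy, unless something else is named; a barrier is counted from the minimum at the reactant end of the path. By bond order is meant the Wiberg bond order in the IAO basis.

In the calculation, the atom to watch is C8, with C3 on one side and O6 on the other: 24% into the stretch of the path in which the bonds change, the electronic energy at B3LYP-D3(BJ)/def2-SVP in the gas phase stands at 51.3 kcal/mol above the minimum at the reactant end of the path; C3-C4 is 2.22 Å long (bond order 0.03), C8-O6 is 1.83 Å long (0.28), C3-C8 is 1.74 Å long (0.84).

Where does the transition state lie? The transition state comes at 61% of the stretch of the path in which the bonds change. On its position, the blind forecast that the transition state would be late does not hold: the three forming and breaking bonds have made 56% of their change in bond order at the transition state, on average: by that measure (under 40% early, over 60% late) it is central; where it lies on the way, in per cent of the stretch, is another measure.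

For that saddle point, the calculation gives a barrier of 89.6 kcal/mol in electronic energy above the minimum at the reactant end of the path at ωB97M-V/def2-TZVP//B3LYP-D3(BJ)/def2-SVP in the gas phase. The same saddle point also has a barrier of 88.8 kcal/mol in electronic energy above the minimum at the reactant end of the path at B3LYP-D3(BJ)/def2-SVP in the gas phase. The blind forecast of 75.0 kcal/mol for the barrier in electronic energy above the minimum at the reactant end of the path at B3LYP-D3(BJ)/def2-SVP in the gas phase was 13.8 kcal/mol too low.

Do C8-O6 and C3-C4 change together or one after the other? C8-O6 reaches half of its change at 45% of the stretch of the path in which the bonds change, and C3-C4 reaches half of its change at 69% of that stretch. For the sequence of these two bonds, the blind forecast that C8-O6 would change before C3-C4 along the path holds: along the path C3-C4 lags behind C8-O6. The forecast that the path would run in two stages does not hold: the path runs in one stage.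

Now turn to C3 and its new partner C4: 75% into the stretch of the path in which the bonds change, the electronic energy at B3LYP-D3(BJ)/def2-SVP in the gas phase stands at 82.0 kcal/mol above the minimum at the reactant end of the path; C3-C4 is 1.92 Å long (bond order 0.60), C8-O6 is 1.40 Å long (0.90), C3-C8 is 2.37 Å long (0.10). The point at 75% of that stretch is not the path's end: its energy stands 41.5 kcal/mol above the minimum at the product end of the path. The step has a reaction energy of 40.5 kcal/mol in electronic energy between the minima at the two ends of the path at B3LYP-D3(BJ)/def2-SVP in the gas phase.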